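Start at the reactant end of the path and take nothing on trust but the drawing. The reaction as drawn is `c1ccc(/[CH:1]=[CH:6]/[CH2:4][SiH3:9])nc1>>c1ccc([C@H:1]([SiH3:9])[CH:6]=[CH2:4])nc1`. As drawn, from left to right, this step is a 1,3-silyl shift of an allylsilane. On the left, a six-membered ring with one nitrogen carries a three-carbon chain at the ring carbon next to that nitrogen. C1 is the chain carbon joined to the ring, C6 the middle one, C4 the methylene end, and the silyl group is attached to C4 through Si9. C1 and C6 share the double bond, C6 and C4 a single bond. On the right, Si9 stands on C1, which keeps its bond to the ring, and the double bond runs between C6 and C4, with C4 now a terminal methylene. Read strictly, the drawing demands this much: Si9-C1 forms and Si9-C4 breaks, while C4-C6 rises to a double bond and C6-C1 drops to a single bond. The drawing says what changes and nothing on the route. It leaves open how high the path climbs, where the transition state lies, and how the loss of one silicon bond relates in time to the gain of the other.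

Testing any of this takes two conventions. What follows is electronic energy at B3LYP-D3(BJ)/def2-SVP in the gas phase wherever nothing else is named, with each barrier counted from the minimum at the reactant end of the path. By bond order is meant the Wiberg bond order in the IAO basis, by charge the IAO charge.

Take Si9: how far does it stand from C4 and from C1 at a point on the climb? 24% into the stretch of the path in which the bonds change, the electronic energy at B3LYP-D3(BJ)/def2-SVP in the gas phase stands at 31.8 kcal/mol above the minimum at the reactant end of the path; Si9-C1 is 2.61 Å long (bond order 0.06), Si9-C4 is 2.08 Å long (0.66). Do the two silicon bonds change together, or one after the other? Along the path Si9-C1 lags behind Si9-C4. How far apart do they run? Si9-C4 reaches half of its change at 37% of the stretch of the path in which the bonds change, and Si9-C1 reaches half of its change at 68% of that stretch. The path runs in one stage.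

How high is the pass? The calculation gives a barrier in electronic energy above the minimum at the reactant end of the path at B3LYP-D3(BJ)/def2-SVP in the gas phase that comes to 45.2 kcal/mol. Beside it stands a barrier in electronic energy above the minimum at the reactant end of the path at ωB97M-V/def2-TZVP//B3LYP-D3(BJ)/def2-SVP in the gas phase that comes to 44.5 kcal/mol. Where on the stretch does the transition state lie? The transition state comes at 54% of the stretch of the path in which the bonds change. By bond order, how far has the change gone there? The two forming and breaking bonds have made 52% of their change in bond order at the transition state, on average: by that measure (under 40% early, over 60% late) it is central; where it lies on the way, in per cent of the stretch, is another measure. What remains of Si9-C4 at that point, and what exists of Si9-C1? 54% into the stretch of the path in which the bonds change, the electronic energy at B3LYP-D3(BJ)/def2-SVP in the gas phase stands at 45.2 kcal/mol above the minimum at the reactant end of the path; Si9-C1 is 2.36 Å long (bond order 0.23), Si9-C4 is 2.41 Å long (0.22).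

At 54% of that stretch the path is not yet at its end: the energy there lies 39.2 kcal/mol above the minimum at the product end of the path. The step carries a 6.0 kcal/mol reaction energy in electronic energy between the minima at the two ends of the path at B3LYP-D3(BJ)/def2-SVP in the gas phase.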